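`CCO[C@@H:5](C)[C:4](=O)[CH:6]=[N+:1]=[N-:3]>>CCO[C@@H:5](C)[CH:6]=[C:4]=O.[N:1]#[N:3]`

`C[C@@H:5](c1ncco1)[C:4](=O)[CH:6]=[N+:1]=[N-:3]>>C[C@@H:5](c1ncco1)[CH:6]=[C:4]=O.[N:1]#[N:3]`

One class holds both reactions shown: taken from left to right as drawn, either one is a Wolff rearrangement.

The ethoxy member and the oxazol-2-yl member share one reacting core. The left-hand side of each is a single molecule, a diazo ketone: the carbonyl carbon C4 is bonded to C5 and to C6, and C6, which bears one hydrogen, is bonded to N1 of the diazo unit N1-N3. The right-hand side of each is two molecules, a ketene and dinitrogen. The new bond on the right-hand side is C5-C6. C5-C4 is gone, and C6-N1 is gone as well. C4-C6, drawn single on the left-hand side, rises to a double bond, and C4 and C6 are the two carbons of the ketene. N1-N3, drawn double on the left-hand side, is the triple bond of dinitrogen on the right-hand side. The one changed group sits directly on C5, an atom whose bonds change, on both sides of the reaction: next to C4 on the left-hand side and next to C6 on the right-hand side. In the ethoxy member, the ethoxy group is bonded to C5 through its oxygen. In the oxazol-2-yl member, the oxazol-2-yl group is bonded to C5 through the ring carbon that lies between the ring oxygen and the ring nitrogen. This ring has five atoms.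

Reaction energies are ranked with their signs, the more negative being the lower, and not ranked at 1.0 kcal/mol or less apart; reactants and products keep the structures optimised at B3LYP-D3(BJ)/def2-SVP, at whichever level their energy is computed; neither the kind of energy nor the medium changes: each number is an electronic reaction energy in the gas phase; right-hand side less left-hand side, taken between the separate, relaxed molecules of the two sides: that is either member's reaction energy.

The ethoxy member has a reaction energy of -32.0 kcal/mol at M06-2X/def2-TZVP, the oxazol-2-yl member one of -30.4 kcal/mol; the two differ by 1.6 kcal/mol, with the ethoxy member the lower.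

At ωB97M-V/def2-TZVP, -33.6 kcal/mol is computed as the reaction energy of the ethoxy member, -31.9 kcal/mol as that of the oxazol-2-yl member; the two differ by 1.7 kcal/mol, with the ethoxy member the lower.

Run the oxazol-2-yl member's reaction forwards and the ethoxy member's backwards, on paper: the energy of that exchange is the oxazol-2-yl member's reaction energy less the ethoxy member's.

Between M06-2X/def2-TZVP and ωB97M-V/def2-TZVP the shifts in reaction energy are -1.6 kcal/mol for the ethoxy member, -1.5 kcal/mol for the oxazol-2-yl member; the difference reads +1.6 kcal/mol at M06-2X/def2-TZVP and +1.7 kcal/mol at ωB97M-V/def2-TZVP and so changes by 0.1 kcal/mol.

The count for this class covers 135 pairs built from 108 reactions: this change of level shifts a reaction energy by 1.4 kcal/mol and the difference within a pair by 0.1 kcal/mol, median sizes; in eight pairs out of ten the difference changes by at most 0.2 kcal/mol; for the 76 pairs that can be ranked at M06-2X/def2-TZVP, the ranking at ωB97M-V/def2-TZVP is the same in 73, reversed in none and too close to call in 3; this pair was itself counted for the class.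

In the case of one more pair from this class, the difference at M06-2X/def2-TZVP serves as the estimate at ωB97M-V/def2-TZVP, to within 0.2 kcal/mol eight times out of ten; the lower member stays the lower in 73 of 76 pairs that can be ranked; a difference changes by 0.1 kcal/mol in the median, a reaction energy on its own shifts by 1.4 kcal/mol: at least twice as much; whether either level is right in itself, these counts do not say.

In this pair the difference changes by 0.1 kcal/mol, within the rule's 0.2 kcal/mol; the ethoxy member stays the lower member, at M06-2X/def2-TZVP and at ωB97M-V/def2-TZVP.

How often such an estimate holds was counted on some computed cases of the class; for further cases it may hold less often.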